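`COC(OC)[CH2:6][OH:3].C/[CH:7]=[N:8]/C>>COC(OC)[CH:6]=[O:3].C[CH2:7][NH:8]C`

`FC(F)[CH2:6][OH:3].C/[CH:7]=[N:8]/C>>FC(F)[CH:6]=[O:3].C[CH2:7][NH:8]C`

The two reactions shown share their class: either one, taken from left to right as drawn, is an uncatalysed transfer of two hydrogens from an alcohol to an imine.

One group separates the two reactions: the substituent on C6 is dimethoxymethyl in the dimethoxymethyl member and difluoromethyl in the difluoromethyl member. On the left-hand side of the dimethoxymethyl member stand a primary alcohol, whose carbon C6 bears the dimethoxymethyl group, and an imine with C7 doubly bonded to N8, each of these two atoms carrying a methyl group. The left-hand side of the difluoromethyl member holds the same imine beside the primary alcohol with the difluoromethyl group on C6. On the right-hand side of each member stand an aldehyde, with C6 doubly bonded to O3, and a secondary amine, with N8 bearing the former H3 and C7 bearing the former H6. The right-hand side has two bonds that the left-hand side lacks, H6-C7 and H3-N8. Two bonds of the left-hand side are gone, H6-C6 and O3-H3. C6-O3 rises to a double bond, and C7-N8 drops to a single bond. The changed group sits directly on C6, an atom whose bonds change, on both sides of each reaction. Its central carbon is next to C6, and the two methoxy groups or two fluorine atoms on that carbon stand further off.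

The level B3LYP-D3(BJ)/def2-SVP and the gas phase are common to the four reaction energies; which member has the lower, that is the more negative, reaction energy is said only for differences above 1.0 kcal/mol; a reaction energy is, for both members, the difference between the separate, relaxed molecules of the two sides, left-hand side subtracted from right-hand side; the structures of reactants and products were optimised once, at B3LYP-D3(BJ)/def2-SVP, and their harmonic frequencies come from that level too; zero-point correction means adding, for each molecule, the energy that its harmonic vibrations keep at absolute zero.

In electronic energy the dimethoxymethyl member shows a reaction energy of 1.4 kcal/mol, the difluoromethyl member one of 4.0 kcal/mol; the difference comes to 2.6 kcal/mol, and the lower value belongs to the dimethoxymethyl member.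

In the zero-point-corrected energy, 1.3 kcal/mol is computed as the reaction energy of the dimethoxymethyl member, 4.1 kcal/mol as that of the difluoromethyl member; the difference comes to 2.8 kcal/mol, and the lower value belongs to the dimethoxymethyl member.

The difference, the difluoromethyl member's reaction energy less the dimethoxymethyl member's, is what a formal exchange would cost or give: the difluoromethyl member's reaction forwards together with the dimethoxymethyl member's backwards.

The step from electronic energy to the zero-point-corrected energy changes the reaction energy of the dimethoxymethyl member by -0.1 kcal/mol and that of the difluoromethyl member by +0.1 kcal/mol; the difference between the two changes by 0.2 kcal/mol, from +2.6 kcal/mol to +2.8 kcal/mol.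

From 123 reactions of this class 133 pairs were formed and counted: the median shift of a reaction energy is 0.3 kcal/mol in size, the median change of a difference 0.2 kcal/mol; eight in ten differences change by 0.3 kcal/mol or less; 91 pairs can be ranked in electronic energy, and in the zero-point-corrected energy the ranking is unchanged in 90, reversed in none and lost, as too close, in 1; that count includes this pair.

Looking ahead to the next pair of this class, take the difference in the zero-point-corrected energy to be its value in electronic energy: within 0.3 kcal/mol of that value eight times out of ten; in 90 of the 91 ranked pairs the lower member stays the same; single reaction energies are shifted more, but less than twice as much: 0.3 kcal/mol against 0.2 kcal/mol in the median; whether the harmonic treatment is right in itself, these counts do not say.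

This pair's own difference changes by 0.2 kcal/mol between the two settings, within the rule's 0.3 kcal/mol; the ranking is the same both times: the dimethoxymethyl member lies lower in electronic energy and in the zero-point-corrected energy.

How often such an estimate holds was counted on some computed cases of the class; for further cases it may hold less often.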